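Reading `C[CH:3]=[C:4]=O.C1CC([CH:7]=[O:8])C1>>C[C@@H:3]1[C:4](=O)[O:8][C@@H:7]1C1CCC1`, two bonds have to be made, C3-C7 and C4-O8, while C3-C4 drops to a single bond and C7-O8 drops to a single bond. The step drawn here, read from left to right, is a [2+2] cycloaddition of a ketene with a carbonyl compound to a beta-lactone. The left side holds two separate molecules. The ketene has a methyl group and one hydrogen on C3, which is double-bonded to C4, and a second double bond from C4 goes to an oxygen that carries no label. The aldehyde has one hydrogen and a cyclobutane ring on C7, which is double-bonded to O8. The right side is a single molecule, the beta-lactone, built from all the atoms of those two. Its new four-membered ring runs C3, C4, O8, C7 and back to C3, with the carbonyl oxygen on C4 outside the ring. In that ring, C3 with its methyl group and C7 with its cyclobutane ring are neighbours, and both are drawn as stereocentres with a defined configuration. A reaction energy is the difference between the separate, relaxed molecules of the two sides; all energies are electronic energies in the gas phase; only the level of the energy changes: the geometries are those of B3LYP-D3(BJ)/def2-SVP. For this step the calculation gives a reaction energy of -34.6 kcal/mol at B3LYP-D3(BJ)/def2-SVP and of -27.9 kcal/mol at B3LYP-D3(BJ)/def2-TZVP, a shift of +6.7 kcal/mol. In this class, with 383 steps counted, the shift has its median at +6.3 kcal/mol; +5.4 kcal/mol to +7.4 kcal/mol holds eight of ten; this step is among those counted and lies inside that span. As to a further step of the class, its reaction energy at B3LYP-D3(BJ)/def2-SVP plus 6.3 kcal/mol stands for the one at B3LYP-D3(BJ)/def2-TZVP, allowing 1.1 kcal/mol (how far the span above reaches from its median); what the margin covers is the shift's spread among the counted steps, not the error of either level. On this step: -34.6 kcal/mol plus 6.3 kcal/mol gives -28.3 kcal/mol; at B3LYP-D3(BJ)/def2-TZVP the calculation gives -27.9 kcal/mol, a gap of 0.4 kcal/mol, inside the margin. On the same geometries the more reliable ωB97M-V/def2-TZVP gives this step a reaction energy of -35.0 kcal/mol.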